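What sits on the reacting atoms, and what can be said from the drawing alone? The reaction is `[F:5][C:6][F:3].COC(C)(C)[C:8]#[CH:2]>>COC(C)(C)[C:8]1=[CH:2][C:6]1([F:5])[F:3]`. C6 carries the two fluorine atoms F5 and F3 and nothing else. C2 is the alkyne end that bears a hydrogen. C8 is the other alkyne carbon, and its neighbour is a carbon holding two methyl groups and a methoxy group.

As drawn, from left to right, this step is an addition of a singlet carbene to an alkyne (a cyclopropene forms).

Two bonds form, C6-C2 and C6-C8. The product holds a three-membered ring of C6, C2 and C8, with a double bond between C2 and C8 where the reactant has a triple bond.

The drawing stops there. What has to be known next is the height of the saddle point between these structures, and a sceptic also wants to know at which level that height was obtained. The saddle point and the minima on both sides were optimised at B3LYP-D3(BJ)/def2-SVP; each other level here is a single point on those structures. How far does the barrier depend on the level chosen? Which way does each level take it, and by how much? Does a change of basis set alone carry weight? What becomes of the reaction energy? The setting, unless another is named: electronic energy, B3LYP-D3(BJ)/def2-SVP, the gas phase, with a barrier measured from the separated molecules.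

The shifts come before any barrier, one level at a time. The first level to test carries the basis set of the geometry's own level: set against B3LYP-D3(BJ)/def2-SVP, PBE0-D3(BJ)/def2-SVP//B3LYP-D3(BJ)/def2-SVP lowers the barrier, counted from the separated molecules, by 1.6 kcal/mol; both barriers are in electronic energy in the gas phase. Next comes the level of that name with the other basis set: set against B3LYP-D3(BJ)/def2-SVP, PBE0-D3(BJ)/def2-TZVP//B3LYP-D3(BJ)/def2-SVP moves the barrier, counted from the separated molecules, by 0.6 kcal/mol: the two values count as about the same; both barriers are in electronic energy in the gas phase. Then a third name, back on the basis set of the start: set against B3LYP-D3(BJ)/def2-SVP, ωB97X-D/def2-SVP//B3LYP-D3(BJ)/def2-SVP raises the barrier, counted from the separated molecules, by 3.8 kcal/mol; both barriers are in electronic energy in the gas phase. Last, a fourth name, with the other basis set again: set against B3LYP-D3(BJ)/def2-SVP, M06-2X/def2-TZVP//B3LYP-D3(BJ)/def2-SVP raises the barrier, counted from the separated molecules, by 5.1 kcal/mol; both barriers are in electronic energy in the gas phase.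

The barriers themselves are still owed, in the same order. The geometry's own level comes first, with a barrier of 4.9 kcal/mol at B3LYP-D3(BJ)/def2-SVP in the gas phase, in electronic energy, above the separated molecules. The first single point brings a barrier of 3.3 kcal/mol at PBE0-D3(BJ)/def2-SVP//B3LYP-D3(BJ)/def2-SVP in the gas phase, in electronic energy, above the separated molecules. Its partner with the other basis set brings a barrier of 5.5 kcal/mol at PBE0-D3(BJ)/def2-TZVP//B3LYP-D3(BJ)/def2-SVP in the gas phase, in electronic energy, above the separated molecules. The third name comes to a barrier of 8.7 kcal/mol at ωB97X-D/def2-SVP//B3LYP-D3(BJ)/def2-SVP in the gas phase, in electronic energy, above the separated molecules. The fourth stands at a barrier of 10.0 kcal/mol at M06-2X/def2-TZVP//B3LYP-D3(BJ)/def2-SVP in the gas phase, in electronic energy, above the separated molecules.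

What lies between the two ends of the step? The geometry's own level has a -57.6 kcal/mol reaction energy at B3LYP-D3(BJ)/def2-SVP in the gas phase, in electronic energy, between the separate, relaxed molecules of the two sides. The first single point has a -67.6 kcal/mol reaction energy at PBE0-D3(BJ)/def2-SVP//B3LYP-D3(BJ)/def2-SVP in the gas phase, in electronic energy, between the separate, relaxed molecules of the two sides. Its partner has a -60.9 kcal/mol reaction energy at PBE0-D3(BJ)/def2-TZVP//B3LYP-D3(BJ)/def2-SVP in the gas phase, in electronic energy, between the separate, relaxed molecules of the two sides. The third name has a -60.9 kcal/mol reaction energy at ωB97X-D/def2-SVP//B3LYP-D3(BJ)/def2-SVP in the gas phase, in electronic energy, between the separate, relaxed molecules of the two sides. The fourth has a -54.7 kcal/mol reaction energy at M06-2X/def2-TZVP//B3LYP-D3(BJ)/def2-SVP in the gas phase, in electronic energy, between the separate, relaxed molecules of the two sides.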